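In `C/[CH:8]=[CH:7]/[CH:5]=[CH:3]/C.C1COC([CH:4]=[O:9])O1>>C[C@H:8]1[CH:7]=[CH:5][C@@H:3](C)[O:9][C@H:4]1C1OCCO1` two new bonds have to be made, C8-C4 and C3-O9. C4-O9 drops to a single bond. Along the diene, C8-C7 drops to a single bond, C5-C3 drops to a single bond, and C7-C5 rises to a double bond. C8 and C3, the two ends of the diene, each carry a methyl group. C4 is the aldehyde carbon, and it bears the five-membered ring with two oxygens. In the product C8, C7, C5, C3, O9 and C4 make up a ring of six atoms.

The step drawn here, read from left to right, is a hetero-Diels-Alder reaction of a diene with a heterodienophile.

The saddle point and the minima on both sides were optimised at B3LYP-D3(BJ)/def2-SVP. At the saddle point the reacting atoms form a ring of six atoms, and its shape is endo. Every other level in this text is a single point on those structures. What barrier does each level give, what reaction energy, and how far does each single point stand from the geometry's own level?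

Take the barrier at the level of the geometry. The setting, unless another is named: electronic energy, B3LYP-D3(BJ)/def2-SVP, the gas phase, with a barrier measured from the separated molecules. The saddle point carries an 11.2 kcal/mol barrier above the separated molecules, in electronic energy at B3LYP-D3(BJ)/def2-SVP in the gas phase.

What do the single points give for this saddle point? The first of them carries a 21.9 kcal/mol barrier above the separated molecules, in electronic energy at B3LYP/def2-SVP//B3LYP-D3(BJ)/def2-SVP in the gas phase. The next two share a functional and differ in basis set. One carries a 14.2 kcal/mol barrier above the separated molecules, in electronic energy at ωB97X-D/def2-SVP//B3LYP-D3(BJ)/def2-SVP in the gas phase. The other carries a 16.7 kcal/mol barrier above the separated molecules, in electronic energy at ωB97X-D/6-311+G(d,p)//B3LYP-D3(BJ)/def2-SVP in the gas phase. The last single point carries a 13.6 kcal/mol barrier above the separated molecules, in electronic energy at PBE0-D3(BJ)/def2-TZVP//B3LYP-D3(BJ)/def2-SVP in the gas phase.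

Now the two ends of the step, taken in the same order of levels. The geometry's own level has a reaction energy of -30.1 kcal/mol between the separate, relaxed molecules of the two sides, in electronic energy at B3LYP-D3(BJ)/def2-SVP in the gas phase. The first single point has a reaction energy of -20.7 kcal/mol between the separate, relaxed molecules of the two sides, in electronic energy at B3LYP/def2-SVP//B3LYP-D3(BJ)/def2-SVP in the gas phase. The pair with the shared functional has a reaction energy of -36.0 kcal/mol between the separate, relaxed molecules of the two sides, in electronic energy at ωB97X-D/def2-SVP//B3LYP-D3(BJ)/def2-SVP in the gas phase, and then a reaction energy of -30.0 kcal/mol between the separate, relaxed molecules of the two sides, in electronic energy at ωB97X-D/6-311+G(d,p)//B3LYP-D3(BJ)/def2-SVP in the gas phase. The last single point has a reaction energy of -31.2 kcal/mol between the separate, relaxed molecules of the two sides, in electronic energy at PBE0-D3(BJ)/def2-TZVP//B3LYP-D3(BJ)/def2-SVP in the gas phase.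

How far does each barrier stand from the one at the geometry's own level? From B3LYP-D3(BJ)/def2-SVP to B3LYP/def2-SVP//B3LYP-D3(BJ)/def2-SVP the barrier, counted from the separated molecules, rises by 10.7 kcal/mol; both barriers are in electronic energy in the gas phase. For the pair, from B3LYP-D3(BJ)/def2-SVP to ωB97X-D/def2-SVP//B3LYP-D3(BJ)/def2-SVP the barrier, counted from the separated molecules, rises by 3.0 kcal/mol; both barriers are in electronic energy in the gas phase. With the other basis set, from B3LYP-D3(BJ)/def2-SVP to ωB97X-D/6-311+G(d,p)//B3LYP-D3(BJ)/def2-SVP the barrier, counted from the separated molecules, rises by 5.5 kcal/mol; both barriers are in electronic energy in the gas phase. For the last single point, from B3LYP-D3(BJ)/def2-SVP to PBE0-D3(BJ)/def2-TZVP//B3LYP-D3(BJ)/def2-SVP the barrier, counted from the separated molecules, rises by 2.4 kcal/mol; both barriers are in electronic energy in the gas phase.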